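I write the step down first: `C=C[C:7]#[N+:3][O-:6].C1CC[C:8](=[S:1])CC1>>C=C[C:7]1=[N:3][O:6][C:8]2(CCCCC2)[S:1]1`.

Two bonds have to be made: C7-S1 and O6-C8. As for breaking, every pair of atoms bonded on the left stays bonded on the right. C7-N3 is drawn triple on the left and double on the right. S1-C8 drops to a single bond. The step drawn here, read from left to right, is a 1,3-dipolar cycloaddition of a nitrile oxide to a thiocarbonyl group.

Now I read the left side atom by atom. C7 carries the vinyl group and has two neighbours: N3 and the vinyl carbon. N3 bears a formal plus charge. O6 bears a formal minus charge and is joined to N3 by a single bond. In the other partner, C8 is a member of a six-membered ring, and S1 stands on it by a double bond.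

Then the right side. The formal charges are gone. The product holds a new five-membered ring. Going round it I meet C7, N3, O6, C8 and S1. So S1 ends on C7, and O6 ends on C8. C7 now has three neighbours: N3, S1 and the vinyl carbon. C8 has four: S1, O6 and its two ring carbons. C8 therefore belongs to both rings. That settles the drawing.

Before I follow the path, I fix my terms. Barriers are counted from the complex of the two partners; unless something else is named they are given in electronic energy, in the gas phase, at B3LYP-D3(BJ)/def2-SVP. By bond order is meant the Wiberg bond order in the IAO basis, by charge the IAO charge.

I take C7-S1 and O6-C8 as the two bonds to watch. In the calculation, at 26% of the stretch of the path in which the bonds change the electronic energy at B3LYP-D3(BJ)/def2-SVP in the gas phase is 8.1 kcal/mol above the complex of the two partners, with C7-S1 at 2.59 Å (bond order 0.17), O6-C8 at 2.40 Å (0.15).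

Where does the transition state lie? The transition state lies at 34% of the stretch of the path in which the bonds change.

How high does it stand? The calculation gives an 8.6 kcal/mol barrier in electronic energy above the complex of the two partners at B3LYP-D3(BJ)/def2-SVP in the gas phase. Beside that I set a 10.0 kcal/mol barrier in electronic energy above the complex of the two partners at ωB97M-V/def2-TZVP//B3LYP-D3(BJ)/def2-SVP in the gas phase.

How far have the two forming bonds come at the transition state? The two forming bonds have made 24% of their change in bond order at the transition state, on average: by that measure (under 40% early, over 60% late) it is early; where it lies on the way, in per cent of the stretch, is another measure. The path runs in one stage.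

I stay with C7-S1 and O6-C8 and read them once more. In the computed path, at 97% of the stretch of the path in which the bonds change the electronic energy at B3LYP-D3(BJ)/def2-SVP in the gas phase is 25.8 kcal/mol below the complex of the two partners, with C7-S1 at 1.86 Å (bond order 0.98), O6-C8 at 1.57 Å (0.84). The point at 97% of that stretch is not the path's end: its energy stands 7.9 kcal/mol above the minimum at the product end of the path. The step as a whole has a -33.7 kcal/mol reaction energy in electronic energy between the minima at the two ends of the path at B3LYP-D3(BJ)/def2-SVP in the gas phase. For steps of this kind the more reliable ωB97M-V/def2-TZVP puts the reaction energy about 10 kcal/mol lower than B3LYP-D3(BJ)/def2-SVP does, which would make it about -44 kcal/mol for this step.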